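The forecaster's first thought on seeing the structures was that everything would turn on one ring. The step as drawn is `O=[S@:4]1[CH2:5][CH:7]=[CH:2][C@H:9](Cc2ccccc2)[O:8]1>>O=[S:4]=[O:8].c1ccc(C/[CH:9]=[CH:2]\[CH:7]=[CH2:5])cc1`. As drawn, from left to right, this step is a retro-hetero-Diels-Alder loss of sulfur dioxide from a sultine to a diene.

Read the left side atom by atom. The ring has six members: S4, C5, C7, C2, C9 and O8. S4 carries a second oxygen outside the ring, drawn double, and is bonded to the methylene end C5 and to O8. C9 carries the benzyl group and is bonded to O8. The ring double bond is C7-C2. On the right, S4 and O8 have left with that outside oxygen as sulfur dioxide, and the four ring carbons remain as an open chain with the benzyl group on C9. To get there, C5-S4 and C9-O8 break. C5-C7 and C2-C9 rise to double bonds, and C7-C2 drops to a single bond. O8-S4 rises to a double bond. The new C2-C9 double bond is drawn with the benzyl group and C7 on the same side. S4 and C9 are both drawn as stereocentres in the ring, and neither remains one on the right.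

The forecaster reasoned that both breaking bonds would go in one move, with six electrons running round the ring. It judged that the two bonds would differ. It thought the carbon-sulfur bond long and weak to begin with. It reasoned that the sulfinyl oxygen would help carry negative character on sulfur, so that this bond should stretch further and more easily. It judged the carbon-oxygen bond shorter and stronger at the start. It argued that the benzyl group on that carbon should help with partial positive character as the bond loosened, and that the emerging diene should help too. The forecaster expected a transition state with the carbon-sulfur bond clearly the longer of the two. It thought this kind of cyclic ester fragile, and it expected the barrier to reflect that. The forecaster reasoned that the two ends of the path should lie roughly level in energy since a stable small molecule and a conjugated diene would form. It concluded that the transition state should sit near the middle of the path. It guessed a figure for the barrier, a figure for each of the two distances and a central position.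

Now the calculated structures. The transition state is the endo one, its six reacting atoms forming a ring, and it has a single imaginary frequency of 360i cm-1. The path has a single stage. Along the path C9-O8 and C5-S4 change together.

On the sulfur side, the optimised structures have C5-S4 measuring 1.85 Å at the reactant end of the path and C5-S4 measuring 2.31 Å at the transition state. The forecast of 2.50 Å for C5-S4 is 0.19 Å longer than the calculated value. On the oxygen side they have C9-O8 measuring 1.44 Å at the reactant end of the path and C9-O8 measuring 2.00 Å at the transition state. The forecast of 2.05 Å for C9-O8 is 0.05 Å longer than the calculated value and counts as a hit. The guess that C5-S4 would stretch further does not hold: it remains the longer bond, but C9-O8 has lengthened more. As the atoms cross the saddle point, of the stretching of the two breaking bonds in the imaginary mode, C9-O8 makes up 69%, and of the stretching of the two breaking bonds in the imaginary mode, C5-S4 makes up 31%.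

By bond order is meant the Wiberg bond order in the IAO basis, by charge the IAO charge, at B3LYP-D3(BJ)/def2-SVP. How far have the bonds come at the saddle point? The bond order of C5-S4 at the transition state, 0.38, and that of C9-O8, 0.36, are about the same. Around the ring the calculation has a C5-C7 bond order of 1.39 at the transition state, a C2-C9 bond order of 1.37 and a C7-C2 bond order of 1.46. The link between the departing atoms stands at an O8-S4 bond order of 1.11. Charges on that pair come next: the path has O8 with a charge of -0.57 e at the reactant end of the path and O8 with a charge of -0.70 e at the transition state. Its partner appears as S4 with a charge of 1.25 e at the reactant end of the path and S4 with a charge of 1.27 e at the transition state. C5-S4 has covered 57% of the way to its product bond order, and C9-O8 has covered 61% of the way to its product bond order. On average the two breaking bonds stand at 59% of their change in bond order. The blind forecast that the transition state would be central holds: the transition state is central.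

That leaves the energies. For these, what follows is electronic energy at ωB97M-V/def2-TZVP on geometries from B3LYP-D3(BJ)/def2-SVP in the gas phase wherever nothing else is named, with each barrier counted from the minimum at the reactant end of the path. For the whole step the calculation finds a reaction energy in electronic energy between the minima at the two ends of the path at ωB97M-V/def2-TZVP//B3LYP-D3(BJ)/def2-SVP in the gas phase that comes to 9.7 kcal/mol. At this level of theory the step is more uphill than the forecaster expected when it put the two ends roughly level. What does a solvent do to the climb? Going from the gas phase to the SMD (solvation model based on density) continuum model of acetonitrile at B3LYP-D3(BJ)/def2-SVP, in electronic energy, moves the barrier, counted from the reactant at its lowest located minimum, by 0.2 kcal/mol, which counts as about the same. Going from the gas phase to the SMD (solvation model based on density) continuum model of toluene at B3LYP-D3(BJ)/def2-SVP, in electronic energy, moves the barrier, counted from the reactant at its lowest located minimum, by 0.3 kcal/mol, which counts as about the same. Now the height itself. With the saddle point and the minima on both sides kept as optimised at B3LYP-D3(BJ)/def2-SVP, the barrier in electronic energy above the minimum at the reactant end of the path in the gas phase comes to 24.3 kcal/mol at B3LYP-D3(BJ)/def2-SVP, 24.2 kcal/mol at B3LYP/6-31G(d), 23.4 kcal/mol at B3LYP-D3(BJ)/6-31G(d), 30.0 kcal/mol at ωB97X-D/6-311+G(d,p) and 30.0 kcal/mol at ωB97M-V/def2-TZVP. The blind forecast of 26.0 kcal/mol for the barrier in electronic energy above the minimum at the reactant end of the path at ωB97M-V/def2-TZVP//B3LYP-D3(BJ)/def2-SVP in the gas phase lies 4.0 kcal/mol under the calculated value.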